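Look at the drawing with me, and start with what sits on the reacting atoms: `O=[c:6]1[o:3][n:7][c:9](-[c:8]2cccc(Cc3ccccc3)c2)[o:5]1>>O=[C:6]=[O:3].c1ccc(Cc2ccc[c:8]([N:7]=[C:9]=[O:5])c2)cc1`. As drawn, from left to right, this step is a loss of carbon dioxide from a dioxazolone to an isocyanate (the Lossen type). What do you have on the left? One molecule, built around a five-membered ring. C6 is the carbonyl carbon of that ring: it carries an oxygen outside the ring, one without a label, and it is bonded to O3 and to O5. C9 carries the aryl group through C8, a carbon of a benzene ring, and C9 is bonded to O5 as well. On that benzene ring, a benzyl group stands meta to C8. And N7? It carries no substituent of its own, and it is bonded to O3.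

What do you have on the right? Two molecules. One is carbon dioxide, made of C6, O3 and the oxygen without a label. The other is the isocyanate, with the chain C8, N7, C9, O5, and it still carries the benzyl group on its benzene ring. Which bonds are gone? You lose three: C8-C9 breaks, N7-O3 breaks and C6-O5 breaks. Which bond is new? C8-N7 forms, so the aryl group sits on nitrogen in the isocyanate. C9-O5 rises to a double bond in the isocyanate, and O3-C6 rises to a double bond in carbon dioxide. Does either product keep the five-membered ring? Neither does.

Both reaction energies are differences between the separate, relaxed molecules of the two sides, product side less reactant side; the level is B3LYP-D3(BJ)/def2-SVP in the gas phase, for geometries and harmonic frequencies too; throughout this class one molecule becomes two. The correction of this step is -2.7 kcal/mol: its reaction energy is -40.8 kcal/mol in electronic energy and -43.5 kcal/mol with zero-point energy. The correction is a change in zero-point energy, the energy that every vibration keeps even at absolute zero: two molecules made from one have fewer vibrations together than the one had. Leaving the class aside and counting all 8,144 computed steps in which one molecule becomes two, none larger than 24 non-hydrogen atoms, the median of the corrections is -3.8 kcal/mol and four in five fall between -5.0 kcal/mol and -2.4 kcal/mol; a step of an unknown class can go by this: take 3.8 kcal/mol off its electronic reaction energy, give or take 1.4 kcal/mol. Set apart as this class, 256 counted steps show a median correction of -2.6 kcal/mol, with -2.8 kcal/mol to -2.5 kcal/mol for four in five; this step lies inside that range. The reaction energy with zero-point energy of a further step of this class is estimated by its electronic reaction energy less 2.6 kcal/mol, the margin being 0.2 kcal/mol, as far as that range reaches from the median; such a margin covers the correction alone and says nothing of how accurate either reaction energy is. The coarser rule, worked on this step, gives -44.6 kcal/mol where the calculation has -43.5 kcal/mol: 1.1 kcal/mol apart, inside the coarser rule's margin of 1.4 kcal/mol. By the class's rule the estimate is -40.8 kcal/mol less 2.6 kcal/mol, or -43.4 kcal/mol: a gap of 0.1 kcal/mol to the computed -43.5 kcal/mol, inside that rule's margin of 0.2 kcal/mol; of the two the class's rule lands nearer.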